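The bonds to make and break stand in `[CH:2]#[N+:8][CH2-:3].COC(=O)[C:6](OC(C)=O)=[CH2:4]>>COC(=O)[C@@:6]1(OC(C)=O)[CH:2]=[N:8][CH2:3][CH2:4]1`: C2-C6 forms, C3-C4 forms, C6-C4 drops to a single bond, and nothing breaks outright. The step drawn here, read from left to right, is a 1,3-dipolar cycloaddition of a nitrile ylide to an alkene. Take the two molecules in turn. The nitrile ylide `[CH:2]#[N+:8][CH2-:3]` is a chain of three heavy atoms and carries no substituent beyond hydrogen. C2 bears one hydrogen and is triply bonded to N8. N8 carries the formal positive charge and is singly bonded to C3, and C3 is a methylene carbon with the formal negative charge. So the two carbons at the ends of this chain are the atoms that take up new bonds, and the nitrogen stands between them. The alkene `COC(=O)[C:6](OC(C)=O)=[CH2:4]` has two unequal ends. C4 is a bare terminal methylene carbon with two hydrogens. C6 has no hydrogen at all: it carries a methyl ester group, joined through its carbonyl carbon, and an acetate group, joined through oxygen. Each end of the alkene meets a different end of the ylide: the substituted carbon C6 pairs with C2, which bears hydrogen, and the bare methylene C4 pairs with the methylene C3. Both molecules are neutral overall, and the product as drawn has no formal charges. What is new in the product is a five-membered ring of C2, N8, C3, C4 and C6, with one nitrogen in it. C6 is now a stereocentre holding the ester and acetate groups, drawn as one configuration, and C2 keeps its hydrogen and has a double bond to N8. On geometries from B3LYP-D3(BJ)/def2-SVP throughout: electronic energies in the gas phase, with barriers from the complex of the two partners. A complex of the two molecules lies 8.5 kcal/mol below them at B3LYP-D3(BJ)/def2-SVP, and the saddle point 0.1 kcal/mol below them: counted from the separated molecules the barrier would be negative, so the barriers here count from the complex. One caution: in a basis of this size each partner borrows the other's basis functions once the two are close, which lowers the complex and the transition state by a few kcal/mol against the separated molecules (basis-set superposition). 8.4 kcal/mol at B3LYP-D3(BJ)/def2-SVP, 8.4 kcal/mol at B3LYP-D3(BJ)/def2-TZVP: this step's barrier moves by 0.0 kcal/mol between the two. For that change the class's median is +0.3 kcal/mol over 193 steps computed alike; eight of ten lie between -0.3 kcal/mol and +0.7 kcal/mol; this step lies inside that span. Between B3LYP-D3(BJ)/def2-SVP and B3LYP-D3(BJ)/def2-TZVP the class's median move is small, +0.3 kcal/mol: on a next step of this class computed alike it is the allowance that counts: 0.6 kcal/mol around the barrier at B3LYP-D3(BJ)/def2-SVP with the median added, as in eight of ten or more of these steps. For this step too the sum came within the allowance: 8.7 kcal/mol, 0.3 kcal/mol from its barrier at B3LYP-D3(BJ)/def2-TZVP; with nothing added the two barriers lie 0.0 kcal/mol apart; this step is one of the 193 steps counted.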